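What happens along the path of this step, `Fc1cc(F)cc([B:9](c2cc(F)cc(F)c2)[CH2:4][C:2]#[N:6])c1>>Fc1cc(F)cc([B:9](c2cc(F)cc(F)c2)[N:6]=[C:2]=[CH2:4])c1`?

Let us begin with the drawing and keep to what it shows. On the left, B9 carries three groups: two aryl rings and the methylene carbon C4. Each ring is a benzene ring with two fluorine atoms, placed meta to boron and meta to each other. C4 is bonded to B9 on one side and to C2 on the other. C2 is the carbon of the cyano group and N6 is its nitrogen, the terminal atom of the chain B9, C4, C2, N6. On the right, the two rings still sit on B9, but the third group on B9 is now N6. N6 is drawn with a double bond to C2, and C2 with a double bond to C4, which stands as a terminal methylene group. At boron, B9-N6 forms and B9-C4 breaks. Along the chain, C4-C2 is drawn single on the left and double on the right, and C2-N6 is drawn triple on the left and double on the right. No drawn bond of the rings changes.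

The step drawn here, read from left to right, is a 1,3 shift of boron from carbon to nitrogen in alpha-boryl nitriles.

For the energies that come next, unless something else is named, an energy here is an electronic energy at B3LYP-D3(BJ)/def2-SVP in the gas phase, and a barrier is counted from the minimum at the reactant end of the path. Bond orders are Wiberg bond orders in the IAO basis.

Take B9 and its distances to N6 and C4. 2% into the stretch of the path in which the bonds change, the electronic energy at B3LYP-D3(BJ)/def2-SVP in the gas phase stands at 10.2 kcal/mol above the minimum at the reactant end of the path; B9-N6 is 2.73 Å long (bond order 0.10), B9-C4 is 1.61 Å long (0.89).

For the passage of B9 from C4 to N6, where does the transition state lie? The transition state lies at 50% of the stretch of the path in which the bonds change.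

How high is the barrier for that passage of B9? The shift of B9 carries a barrier of 26.4 kcal/mol in electronic energy above the minimum at the reactant end of the path at B3LYP-D3(BJ)/def2-SVP in the gas phase. The same shift of B9 carries a barrier of 25.0 kcal/mol in electronic energy above the minimum at the reactant end of the path at ωB97M-V/def2-TZVP//B3LYP-D3(BJ)/def2-SVP in the gas phase.

How far have the bond changes around B9 come at the transition state? Judged by how far the bond changes have come at the transition state, 54% on average (under 40% early, over 60% late), the transition state is central; the per cent of the stretch says where it lies on the way, which is another measure.

Now return to B9, with N6 and C4 in view. 76% into the stretch of the path in which the bonds change, the electronic energy at B3LYP-D3(BJ)/def2-SVP in the gas phase stands at 19.1 kcal/mol above the minimum at the reactant end of the path; B9-N6 is 1.52 Å long (bond order 0.88), B9-C4 is 2.70 Å long (0.12).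

At 76% of that stretch the path is not yet at its end: the energy there lies 27.7 kcal/mol above the minimum at the product end of the path.

The step carries a -8.6 kcal/mol reaction energy in electronic energy between the minima at the two ends of the path at B3LYP-D3(BJ)/def2-SVP in the gas phase.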